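In `C[C:7]1(C)[O:8][CH:4]=[C:9]1C#N>>C[C:7](C)=[C:9](C#N)[CH:4]=[O:8]`, O8-C7 breaks and the ring opens; O8-C4 rises to a double bond, C9-C7 rises to a double bond, and C4-C9 drops to a single bond. The reactant is a four-membered ring with one oxygen atom and one carbon-carbon double bond. Going round it, O8 is bonded to C7 and C4, and C9 is bonded to C4 and C7, with the drawn double bond between C4 and C9. C7 is a quaternary carbon bearing two methyl groups beside its two ring bonds. C4 bears one hydrogen. C9 bears the cyano group, and its neighbours in the ring are C7 and C4. The product is an open-chain unsaturated aldehyde, with C4 as the aldehyde carbon and with C7 and C9 as the two ends of the new carbon-carbon double bond.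

A card (a summary in numbers, counted over reactions of one class) of this reaction's class rests on 58 reactions that we have computed ourselves; each is, as drawn, a four-electron ring opening of a 2H-oxete; they all start from 2H-oxete, 3-methyl-2H-oxete, or a 2,2-dimethyl-2H-oxete with a group at position 3. Measured from the minimum at the reactant end of the path, every barrier here is an electronic energy at ωB97M-V/def2-TZVP//B3LYP-D3(BJ)/def2-SVP in the gas phase. On the card the middle eight tenths of the barriers run from 25.6 kcal/mol to 30.1 kcal/mol, around a median of 27.9 kcal/mol. The card's test on itself: each member is left out in turn and given the median of the others; the mean absolute error is 1.4 kcal/mol, and 76% of the estimates lie within two kcal/mol. This reaction's own estimate, made without it, is 28.0 kcal/mol. This reaction's calculated barrier is 25.3 kcal/mol. Against the card's middle eight tenths this barrier lies under the span's lower end. At 2.7 kcal/mol too high, the estimate's miss is larger than the card's mean error of 1.4 kcal/mol. At the saddle point, O8-C7: between 2.06 Å and 2.12 Å in eight of ten of the card's reactions, 2.09 Å by the card's estimate, 2.10 Å in the calculation.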